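A: The ring of atoms to follow in `CC(C)(C)S[C:2]([O:6][CH2:9][CH:3]=[CH2:1])=[S:4]>>CC(C)(C)S[C:2](=[O:6])[S:4][CH2:1][CH:3]=[CH2:9]` has six members: S4, C2, O6, C9, C3 and C1. As drawn, from left to right, this step is a [3,3] rearrangement of an O-allylic thiono compound to the S-allylic thiolo compound, drawn as one step.

B: Which bonds change in that ring?

A: As drawn, S4-C1 forms and O6-C9 breaks. C2-O6 rises to a double bond, S4-C2 drops to a single bond, C9-C3 rises to a double bond and C3-C1 drops to a single bond. Outside the ring, a tert-butyl group on sulfur is joined to C2, and C1 and C9 are both methylene ends.

B: Which goes first, O6-C9 or S4-C1? And how long are they at the saddle point?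

A: The optimised chair structure has S4-C1 at 2.65 Å and O6-C9 at 1.87 Å at the transition state. For comparison, the reactant has O6-C9 measuring 1.45 Å at the reactant end of the path, and the product has S4-C1 measuring 1.85 Å at the product end of the path.

B: How far has each bond come?

A: The charges are IAO charges and the bond orders are of Wiberg's kind, in the IAO basis, at B3LYP-D3(BJ)/def2-SVP. In the calculation, S4-C1 stands at 26% of its change in bond order at the transition state, and O6-C9 stands at 48% of its change in bond order. Along the path O6-C9 changes before S4-C1.

B: What moves in the reaction mode?

A: The saddle point has a single imaginary frequency of 442i cm-1. Here, of the stretching of the two forming and breaking bonds in the imaginary mode, O6-C9 makes up 83%.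

B: Does O6 take up electrons as its bond to C9 stretches?

A: The oxygen carries -0.30 e on O6 at the reactant end of the path and -0.39 e on O6 at the transition state.

B: Where does the saddle point lie between the two ends?

A: The two forming and breaking bonds have made 37% of their change in bond order on average. Accordingly, the transition state is early, and the path has a single stage.

B: How high is it?

A: Energies are given in electronic energy at ωB97M-V/def2-TZVP//B3LYP-D3(BJ)/def2-SVP in the gas phase and a barrier is counted from the reactant at its lowest located minimum, unless something else is named. The calculation gives a 29.8 kcal/mol barrier at ωB97M-V/def2-TZVP//B3LYP-D3(BJ)/def2-SVP in the gas phase, in electronic energy, above the reactant at its lowest located minimum.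

B: Where does the step end?

A: The step closes with a reaction energy of -16.0 kcal/mol at ωB97M-V/def2-TZVP//B3LYP-D3(BJ)/def2-SVP in the gas phase, in electronic energy, between the reactant and the product, each at its lowest located minimum.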